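A: Look at what sits around the reacting atoms in `CCC[C:7]#[C:8][C@@H:1](C)[O:6][S:3]C>>CCC[C:7](=[C:8]=[CH:1]C)[S@@:3](C)=[O:6]`. C1 carries a methyl group and O6, and its neighbour C8 is an alkyne carbon. The other alkyne carbon, C7, carries a propyl chain. S3 carries a methyl group and is bound to O6.

B: Which bonds change as drawn?

A: C7-S3 forms and C1-O6 breaks. On the right, C1, C8 and C7 make up the allene with C8 in the middle, and S3 is double-bonded to O6. As drawn, from left to right, this step is a [2,3]-sigmatropic rearrangement of a propargylic sulfenate to an allenyl sulfoxide.

B: What would one expect from the structures alone?

A: The forecaster expected a single concerted stage with one saddle and no shoulder.

B: And the sequence of the two bonds?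

A: The forecaster reasoned that the carbon-oxygen bond would be the weak link. It expected C1-O6 to change before C7-S3.

B: Where on the path would the saddle sit?

A: The forecaster reasoned that the step would release much energy. It concluded that the transition state should be early and should resemble the sulfenate.

B: And its height?

A: The forecaster argued that a weak sulfur-oxygen single bond would be traded for a strong double bond. It thought that the methyl group on C1 would help by stabilising partial positive character there. It reasoned that the linear alkyne would add some difficulty. The forecaster expected a facile shift.

B: Now the calculation. How do we read its numbers?

A: Unless the sentence names something else, read every energy as electronic energy at B3LYP-D3(BJ)/def2-SVP in the gas phase and every barrier as measured from the minimum at the reactant end of the path. For the bonds, the bond orders are of Wiberg's kind, in the IAO basis.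

B: What do C7-S3 and C1-O6 show on the way up?

A: Once 25% of the stretch of the path in which the bonds change lies behind, the electronic energy at B3LYP-D3(BJ)/def2-SVP in the gas phase has come to 16.6 kcal/mol above the minimum at the reactant end of the path; C7-S3 measures 2.56 Å (bond order 0.15), C1-O6 measures 1.64 Å (0.72).

B: Where does the transition state lie?

A: The transition state lies at 47% of the stretch of the path in which the bonds change. The blind forecast that the transition state would be early does not hold: at the transition state the two forming and breaking bonds stand, on average, at 53% of their change in bond order; under 40% counts as early and over 60% as late, so it is central; the per cent of the stretch measures something else, the place on the way.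

B: How high is that saddle?

A: The calculation gives a 22.9 kcal/mol barrier in electronic energy above the minimum at the reactant end of the path at ωB97M-V/def2-TZVP//B3LYP-D3(BJ)/def2-SVP in the gas phase. Next comes a 21.7 kcal/mol barrier in electronic energy above the minimum at the reactant end of the path at B3LYP-D3(BJ)/def2-SVP in the gas phase. The blind forecast of 18.0 kcal/mol for the barrier in electronic energy above the minimum at the reactant end of the path at B3LYP-D3(BJ)/def2-SVP in the gas phase was 3.7 kcal/mol too low.

B: Do C7-S3 and C1-O6 change together or one after the other?

A: C7-S3 is half changed at 49% of the stretch of the path in which the bonds change; C1-O6 is half changed at 41% of that stretch. The blind forecast that C1-O6 would change before C7-S3 along the path has the numbers leaning in its favour: they put C1-O6 ahead, though not by enough on every measure for a firm call.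

B: And the shape of the path as a whole?

A: The forecast that the path would run in one stage holds: the path has a single stage.

B: What do C7-S3 and C1-O6 show beyond the saddle?

A: Once 98% of the stretch of the path in which the bonds change lies behind, the electronic energy at B3LYP-D3(BJ)/def2-SVP in the gas phase has come to 12.9 kcal/mol above the minimum at the reactant end of the path; C7-S3 measures 1.91 Å (bond order 0.73), C1-O6 measures 2.70 Å (0.05). The point at 98% of that stretch is not the path's end: its energy stands 3.6 kcal/mol above the minimum at the product end of the path. The step has a 9.3 kcal/mol reaction energy in electronic energy between the minima at the two ends of the path at B3LYP-D3(BJ)/def2-SVP in the gas phase. The forecast that the step would release much energy does not hold at this level. The def2-SVP basis is too small for the bonds of oxidised sulfur. B3LYP-D3(BJ)/def2-SVP puts this step's reaction energy too high: on the same geometries ωB97M-V/def2-TZVP gives +0.5 kcal/mol.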